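The methyl member: `C/[N:2]=[N+:6](\C)[N-:8]C(=O)C(F)(F)F.C[C:3]#[CH:4]>>C[N:2]1[N:6](C)[N:8](C(=O)C(F)(F)F)[CH:4]=[C:3]1C`

The methylthio member: `C/[N:2]=[N+:6](\C)[N-:8]C(=O)C(F)(F)F.CS[C:3]#[CH:4]>>CS[C:3]1=[CH:4][N:8](C(=O)C(F)(F)F)[N:6](C)[N:2]1C`

Each of the two reactions drawn here, read from left to right, is a 1,3-dipolar cycloaddition of an azimine to an alkyne.

Same in both reactions: the azimine, an open chain of three nitrogens. N2 carries a methyl group and is double-bonded to N6. N6 carries another methyl group and the formal positive charge. N8 carries the formal negative charge and a trifluoroacetyl group. The partner is a terminal alkyne in both members, with the triple bond between C3 and C4 and a hydrogen on C4.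

The bond changes as drawn are shared by the methyl member and the methylthio member. Two bonds form: N2-C3 and N8-C4. No bond breaks outright. N2-N6 drops to a single bond, and C3-C4 drops to a double bond.

The one change in the drawing is the group on C3: a methyl group in the methyl member, and a methylthio group, attached through its sulfur, in the methylthio member. This group sits directly on a reacting atom: C3 is one end of the new N2-C3 bond.

Each product is a neutral five-membered ring made of N2, N6, N8, C4 and C3. Its three nitrogens stand in a row, each keeping its substituent, and C3-C4 is the ring's double bond.

No lower barrier is named where the two lie within 1.0 kcal/mol; every barrier below is an electronic energy at B3LYP-D3(BJ)/def2-SVP; the zero of both barriers is the separated molecules; the energies in both media rest on the geometries optimised in the gas phase.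

In the gas phase, the methyl member has a barrier of 8.3 kcal/mol and the methylthio member one of 6.2 kcal/mol, a gap of 2.1 kcal/mol with the methylthio member as the lower.

The methyl member's barrier stands at 11.2 kcal/mol and the methylthio member's at 10.1 kcal/mol in a conductor-like polarizable continuum model of toluene; the methylthio member's is the lower by 1.1 kcal/mol.

Set against the gas phase, the conductor-like model of toluene moves the methyl member's barrier by +2.9 kcal/mol and the methylthio member's by +3.9 kcal/mol; the gap between the two, counted as the methylthio member's barrier less the methyl member's, changes from -2.1 kcal/mol to -1.1 kcal/mol, by 1.0 kcal/mol.

Across 532 counted pairs of 359 reactions in this class, a barrier's move has a median size of 2.0 kcal/mol, a gap's move one of 0.6 kcal/mol, and eight of ten gaps move by no more than 1.2 kcal/mol; of the 355 pairs whose gap is called in the gas phase, the order in the conductor-like model of toluene is the same in 325, the reverse in 2 and too close to call in 28; this pair is one of those counted.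

If a further pair of this class is in question, the gap in the gas phase carries over to the conductor-like model of toluene as it is, within 1.2 kcal/mol in eight cases of ten; against a gap's 0.6 kcal/mol, a barrier's own median move is 2.0 kcal/mol: twice as much or more; these numbers leave aside how near the continuum model comes to the truth.

With 1.0 kcal/mol, the move of this pair's gap lies within the allowance of 1.2 kcal/mol; the methylthio member has the lower barrier in the gas phase and in the conductor-like model of toluene alike: the order holds.

How often such an estimate holds was counted on some computed cases of the class; for further cases it may hold less often.

Outside that comparison, on the same geometries, the more reliable ωB97M-V/def2-TZVP gives gas-phase barriers of 14.6 kcal/mol for the methyl member and 13.4 kcal/mol for the methylthio member.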